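Let us begin with the ring of five atoms in which the bonds change. Three of its atoms come from `CC(=O)/[CH:1]=[N+:7](/C)[O-:2]`: C1, N7 and O2. C1 is doubly bonded to N7 and O2 is singly bonded to N7, with the formal positive charge on N7 and the formal negative charge on O2. C1 also bears a hydrogen and the carbonyl group, and N7 bears a methyl group. The other two atoms come from `CC[C:6]#[CH:4]`: C4, which carries a hydrogen, and C6, the substituted carbon, which carries the ethyl group. A triple bond joins them.

We have two ends on one molecule and two ends on the other, and that gives us a fork. One branch is `CC(=O)/[CH:1]=[N+:7](/C)[O-:2].CC[C:6]#[CH:4]>>CC[C:6]1=[CH:4][C@@H:1](C(C)=O)[N:7](C)[O:2]1`. Here C1-C4 forms and O2-C6 forms, and we call this the substituted carbon at oxygen path. The other branch is `CC(=O)/[CH:1]=[N+:7](/C)[O-:2].CC[C:6]#[CH:4]>>CC[C:6]1=[CH:4][O:2][N:7](C)[C@@H:1]1C(C)=O`. Here C1-C6 forms and O2-C4 forms, and this is the substituted carbon at carbon path. In both products C1-N7 drops to a single bond, and the two alkyne carbons stand joined by a double bond.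

Three questions go up on the board. What lengths do the new bonds have at each transition state? How high is each barrier? And at which atoms do the two saddle points carry different charges?

Both saddle points are s-trans: the carbonyl group on C1 has its oxygen on the side of its bond to C1 away from the double bond C1-N7. Take the pairing of C1 with C4 and O2 with C6. The optimised structure has C1-C4 at 2.17 Å and O2-C6 at 2.12 Å at the transition state of the substituted carbon at oxygen path. Now the opposite pairing, C1 with C6 and O2 with C4. In this structure we find C1-C6 at 2.23 Å and O2-C4 at 2.04 Å at the transition state of the substituted carbon at carbon path.

Before we talk about progress or charges, we fix our conventions: bond orders are Wiberg bond orders in the IAO basis and charges are IAO charges, at B3LYP-D3(BJ)/def2-SVP. Has one new bond in that second structure come further than its partner? O2-C4 and C1-C6 are about equally far along at the transition state of the substituted carbon at carbon path.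

Now the energies. Unless something else is named, an energy here is an electronic energy at ωB97M-V/def2-TZVP on geometries from B3LYP-D3(BJ)/def2-SVP in the gas phase and a barrier is counted from the separated molecules. How high does each barrier stand? From the substituted carbon at oxygen path to the substituted carbon at carbon path the barrier in electronic energy above the separated molecules at ωB97M-V/def2-TZVP//B3LYP-D3(BJ)/def2-SVP in the gas phase goes up by 1.5 kcal/mol, from 11.4 kcal/mol to 12.9 kcal/mol. For the verdict between the two, the substituted carbon at oxygen path is favoured over the substituted carbon at carbon path, of the paths computed.

What sets the two saddle points apart? We ask about their place along the reaction coordinate, and the calculation has the transition state is early in both paths. Next we look at C1, which takes a new carbon partner on each branch. The charge on C1 at the transition state of the substituted carbon at oxygen path, -0.08 e, and that at the transition state of the substituted carbon at carbon path, -0.09 e, are about the same. O2 also takes a new carbon partner on each branch. The charge on O2 at the transition state of the substituted carbon at oxygen path, -0.43 e, is more negative than that at the transition state of the substituted carbon at carbon path, -0.40 e.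

The two alkyne carbons are the atoms that trade partners, and we read them as a pair. The oxygen-bound branch has -0.27 e on C4 at the transition state of the substituted carbon at oxygen path and 0.03 e on C6. The carbon-bound branch has -0.17 e on C4 at the transition state of the substituted carbon at carbon path and -0.06 e on C6.

What of the rings themselves, `CCC1=C[C@@H](C(C)=O)N(C)O1` and `CCC1=CON(C)[C@@H]1C(C)=O`? The reaction energy in electronic energy between the separate, relaxed molecules of the two sides at ωB97M-V/def2-TZVP//B3LYP-D3(BJ)/def2-SVP in the gas phase on the substituted carbon at oxygen path, -51.8 kcal/mol, is lower than that on the substituted carbon at carbon path, -48.7 kcal/mol. One further reading of the two barriers remains: the barrier in electronic energy above the separated molecules at B3LYP-D3(BJ)/def2-SVP in the gas phase on the substituted carbon at oxygen path, 7.9 kcal/mol, and that on the substituted carbon at carbon path, 8.6 kcal/mol, are about the same.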